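Bonds to make and break in `C[C:7]1(C)[C:1](=O)[N:2]1[C:6](N)=O>>C[C:7](C)([C:6](N)=O)[N:2]=[C:1]=O`: C7-C6 has to be made, C7-C1 and N2-C6 have to be broken, and N2-C1, a single bond on the left, is a double bond on the right. A class here gathers steps in which the same bonds change; in this step a carbon-carbon bond forms, a carbon-carbon bond breaks, a carbon-nitrogen bond breaks and a carbon-nitrogen single bond becomes a double bond; its fellow members are steps that start from one molecule, from two public data sets, recomputed here. In the steps of one class the same bonds change and the same ones share an atom; the members have at most 10 non-hydrogen atoms.

Reactant and product are neutral isomers, with one molecule on each side of the arrow. The reactant is a three-membered lactam, and its ring is C7, C1 and N2. C7 is a quaternary carbon that carries two methyl groups. C1 is the lactam carbonyl carbon, with its oxygen double-bonded to it. N2 is the ring nitrogen and bears no hydrogen; its third bond leaves the ring and goes to C6. C6 is the carbonyl carbon of a carbamoyl group, with a doubly bonded oxygen and a terminal amino group, and together with N2 it makes up a urea unit. Of the reacting atoms, C6 is the one outside the ring. At the saddle point, C7, C1, N2 and C6 form a ring of four atoms. The product is an open chain with no ring at all. Its new bond puts the carbamoyl carbon C6 on C7, where it is now part of a primary amide. N2 now bears C7 and C1 alone, and C1, double-bonded to both N2 and its oxygen, is the centre of an isocyanate group.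

The two barriers told here count from the minimum at the reactant end of the path; in this class one molecule passes through the saddle point; all at B3LYP-D3(BJ)/def2-SVP, geometries and harmonic frequencies too, as an ideal gas at 298.15 K and 1 atm. A free energy of activation holds more than the electronic barrier: the changes in zero-point energy and thermal enthalpy, and the entropy change times minus the temperature. For this step the calculation gives 64.0 kcal/mol in electronic energy and 63.3 kcal/mol in free energy: its correction is -0.7 kcal/mol. The class is counted over 151 steps: their median correction is -3.0 kcal/mol, and four in five of them fall between -4.1 kcal/mol and -1.5 kcal/mol; the step told here lies over that range. Taking 3.0 kcal/mol off the electronic barrier of each of these steps gave the one in free energy to within 1.5 kcal/mol in at least four cases in five: the margin to keep. Checked on this step itself: 61.0 kcal/mol from the rule, 63.3 kcal/mol from the calculation, a distance of 2.3 kcal/mol, outside the margin.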